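Take a pencil and draw along with me. Start with the diene `[CH2:2]=[CH:8][C:5](=[CH2:9])C` and the dienophile `[CH2:7]=[C:1](Cl)C=O`, and mark what sits on each reacting carbon. On the dienophile, C1 carries a chlorine and an aldehyde group, and C7 is a bare methylene end. On the diene, four carbons run in a chain: C9, C5, C8, C2. C9 and C2 are the two methylene ends, C8 bears one hydrogen, and C5 bears the group that changes from member to member. You can write the whole step for the methyl member as `C[C:5]([CH:8]=[CH2:2])=[CH2:9].O=C[C:1](Cl)=[CH2:7]>>C[C:5]1=[CH:8][CH2:2][CH2:7][C@@:1](Cl)(C=O)[CH2:9]1`.

What has to happen? Two bonds form: C2-C7 closes at one end of the diene and C9-C1 at the other, and in each member the reacting atoms make a ring of six atoms. C7-C1 drops to a single bond, C2-C8 drops to a single bond and C5-C9 drops to a single bond, while C8-C5 rises to a double bond. Now follow the labels round the product `C[C:5]1=[CH:8][CH2:2][CH2:7][C@@:1](Cl)(C=O)[CH2:9]1`. C9 alone separates the carbon with the varied group from the carbon with the chlorine and the aldehyde.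

How do the ten members sort as drawn? Go by the atom of the group that is bonded to C5. Carbon stands there in the methyl, ethyl, cyclopropyl and trifluoromethyl members. In the cyclopropyl member, `C=CC(=C)C1CC1`, that carbon belongs to a three-membered ring, and in the trifluoromethyl member it carries three fluorines. Oxygen stands there in the methoxy and acetoxy members, `C=CC(=C)OC` and `C=CC(=C)OC(C)=O`. A halogen stands there in the fluoro, chloro and bromo members. Sulfur stands there in the methylsulfonyl member, `C=CC(=C)S(C)(=O)=O`.

Before any number, what would you guess from these drawings? The forecaster reasoned that the barrier would depend mainly on how much the group raised the filled frontier orbital of the diene toward the dienophile. It expected that methoxy would give the lowest barrier as the strongest pi donor. Cyclopropyl should come second, with bent bonds that would conjugate with the diene. Acetoxy should come third because its ester carbonyl would pull back on the oxygen lone pair. Methyl and ethyl should come next as mild donors, with methyl just ahead of ethyl. The forecaster expected that the halogens would sit slightly above those two, with weak lone-pair donation set against inductive withdrawal. It judged that chloro would come before bromo and bromo before fluoro, with the heavier halogens slightly more activating in this orientation. The forecaster reasoned that trifluoromethyl and methylsulfonyl would withdraw electron density and give the two highest barriers, with methylsulfonyl on top.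

Now to the numbers. Barriers are counted from the separated molecules; unless something else is named they are given in electronic energy, in the gas phase, at ωB97M-V/def2-TZVP//B3LYP-D3(BJ)/def2-SVP. How high is each climb, then, and in what sequence? The blind forecast that the barriers would rise in the order the methoxy member, the cyclopropyl member, the acetoxy member, the methyl member, the ethyl member, the chloro member, the bromo member, the fluoro member, the trifluoromethyl member and the methylsulfonyl member does not hold: in rising order of the barrier in electronic energy above the separated molecules at ωB97M-V/def2-TZVP//B3LYP-D3(BJ)/def2-SVP in the gas phase: the methylsulfonyl member, 13.0 kcal/mol; the acetoxy member, 14.3 kcal/mol, and the ethyl member, 14.7 kcal/mol, and the cyclopropyl member, 14.8 kcal/mol, and the trifluoromethyl member, 15.0 kcal/mol, and the methyl member, 15.1 kcal/mol, about the same; the bromo member, 16.4 kcal/mol, and the chloro member, 16.6 kcal/mol, and the methoxy member, 16.8 kcal/mol, and the fluoro member, 17.2 kcal/mol, about the same. Across the series that makes a range of 4.2 kcal/mol between the lowest and the highest value of the barrier in electronic energy above the separated molecules at ωB97M-V/def2-TZVP//B3LYP-D3(BJ)/def2-SVP in the gas phase in the series. Beside it stands a range of 4.9 kcal/mol between the lowest and the highest value of the barrier in electronic energy above the separated molecules at B3LYP-D3(BJ)/def2-SVP in the gas phase in the series.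

What do the saddle points look like? You want to know how far the two new bonds have come there. Bond orders are Wiberg bond orders in the IAO basis, at B3LYP-D3(BJ)/def2-SVP. The transition state is early in all ten members. Start with the methoxy member: C2-C7 at the transition state of the methoxy member, 1.97 Å, is shorter than C9-C1, 2.66 Å, with a synchronicity of 0.51 at the transition state of the methoxy member. The two forming bonds have made 34% of their change in bond order on average at the transition state of the methoxy member. Turn to the trifluoromethyl member: C2-C7 at the transition state of the trifluoromethyl member, 2.05 Å, is shorter than C9-C1, 2.59 Å, with a synchronicity of 0.61 at the transition state of the trifluoromethyl member. The two forming bonds have made 33% of their change in bond order on average at the transition state of the trifluoromethyl member. Now put the sulfur group on C5, and you find 2.02 Å for C2-C7 and 2.66 Å for C9-C1 at the transition state of the methylsulfonyl member, along with a synchronicity of 0.56 at the transition state of the methylsulfonyl member. The fluoro member shows 1.99 Å for C2-C7 and 2.70 Å for C9-C1 at the transition state of the fluoro member, along with a synchronicity of 0.53 at the transition state of the fluoro member. The bromo member has 2.03 Å for C2-C7 and 2.61 Å for C9-C1 at the transition state of the bromo member, along with a synchronicity of 0.59 at the transition state of the bromo member. And the methyl group? At the transition state of the methyl member, C9-C1 is less advanced than C2-C7, with a synchronicity of 0.52 at the transition state of the methyl member.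

One quantity remains: the energy of the whole step, from the separate molecules to the closed ring. Go through the members by the atom on C5 once more, beginning with sulfur. There the calculation arrives at a reaction energy for the methylsulfonyl member of -52.9 kcal/mol in electronic energy between the separate, relaxed molecules of the two sides at ωB97M-V/def2-TZVP//B3LYP-D3(BJ)/def2-SVP in the gas phase. Among the carbon groups you have a reaction energy for the trifluoromethyl member of -51.5 kcal/mol in electronic energy between the separate, relaxed molecules of the two sides at ωB97M-V/def2-TZVP//B3LYP-D3(BJ)/def2-SVP in the gas phase. Next to it put a reaction energy for the methyl member of -49.3 kcal/mol in electronic energy between the separate, relaxed molecules of the two sides at ωB97M-V/def2-TZVP//B3LYP-D3(BJ)/def2-SVP in the gas phase. Write down a reaction energy for the ethyl member of -49.5 kcal/mol in electronic energy between the separate, relaxed molecules of the two sides at ωB97M-V/def2-TZVP//B3LYP-D3(BJ)/def2-SVP in the gas phase as well. The three-membered ring brings a reaction energy for the cyclopropyl member of -49.5 kcal/mol in electronic energy between the separate, relaxed molecules of the two sides at ωB97M-V/def2-TZVP//B3LYP-D3(BJ)/def2-SVP in the gas phase. Among the oxygen groups, the ester gives a reaction energy for the acetoxy member of -51.4 kcal/mol in electronic energy between the separate, relaxed molecules of the two sides at ωB97M-V/def2-TZVP//B3LYP-D3(BJ)/def2-SVP in the gas phase. Its partner gives a reaction energy for the methoxy member of -48.8 kcal/mol in electronic energy between the separate, relaxed molecules of the two sides at ωB97M-V/def2-TZVP//B3LYP-D3(BJ)/def2-SVP in the gas phase. For the halogens, begin with a reaction energy for the bromo member of -49.6 kcal/mol in electronic energy between the separate, relaxed molecules of the two sides at ωB97M-V/def2-TZVP//B3LYP-D3(BJ)/def2-SVP in the gas phase. Then comes a reaction energy for the chloro member of -49.4 kcal/mol in electronic energy between the separate, relaxed molecules of the two sides at ωB97M-V/def2-TZVP//B3LYP-D3(BJ)/def2-SVP in the gas phase. The third halogen gives a reaction energy for the fluoro member of -48.3 kcal/mol in electronic energy between the separate, relaxed molecules of the two sides at ωB97M-V/def2-TZVP//B3LYP-D3(BJ)/def2-SVP in the gas phase. Does the reaction energy go along with the barrier here? Among the ten members, in every pair that differs in both, the lower barrier in electronic energy above the separated molecules at ωB97M-V/def2-TZVP//B3LYP-D3(BJ)/def2-SVP in the gas phase goes with the lower reaction energy between the separate, relaxed molecules of the two sides; in ten further pairs the barrier differs though the reaction energy does not.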